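`COC(=O)[N:6]=[N+:9]=[N-:3].N#CC[CH:8]=[CH2:2]>>COC(=O)[N:6]1[N:9]=[N:3][C@H:8](CC#N)[CH2:2]1`

`COC(=O)[N:6]=[N+:9]=[N-:3].C[CH:8]=[CH2:2]>>COC(=O)[N:6]1[N:9]=[N:3][C@H:8](C)[CH2:2]1`

The pair shown is made of two reactions of a single class: from left to right as drawn, a 1,3-dipolar cycloaddition of an azide to an alkene each time.

One change between the two: the cyanomethyl member carries a cyanomethyl group on C8, the methyl member a methyl group on that same atom. Left-hand side, both members: the azide, with a methoxycarbonyl group on N6 and the chain N6, N9, N3, and an alkene whose C2 end is a bare methylene and whose C8 end holds the changed group. Right-hand side, both members: one molecule, with a five-membered ring of N6, N9, N3, C8 and C2. Bonds, the same for both: N6-C2 forms and N3-C8 forms, two new bonds. C2-C8 drops to a single bond and N6-N9 drops to a single bond. The positive formal charge on N9 and the negative one on N3 are gone. No atom pair loses its bond outright. Where the group sits: directly on C8, an atom whose bonds change, on both sides of the arrow. On the right-hand side, C8 is a ring carbon bonded to N3 and C2. In the cyanomethyl member a methylene stands between C8 and the cyano group, and the cyano group sits one carbon away from C8.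

The structures of reactants and products were optimised once, at B3LYP-D3(BJ)/def2-SVP, and both levels use them; which member has the lower, that is the more negative, reaction energy is said only for differences above 1.0 kcal/mol; the reaction energies compared are electronic ones, for the gas phase; for both members the reaction energy is taken between the separate, relaxed molecules of the two sides, right-hand side less left-hand side. At B3LYP/def2-SVP, -23.5 kcal/mol is computed as the reaction energy of the cyanomethyl member, -25.0 kcal/mol as that of the methyl member: the methyl member is lower in reaction energy by 1.5 kcal/mol. At B3LYP-D3(BJ)/def2-SVP the reaction energy of the cyanomethyl member is -29.6 kcal/mol and that of the methyl member -30.3 kcal/mol; the two differ by 0.7 kcal/mol: too close to call. The difference, the methyl member's reaction energy less the cyanomethyl member's, is itself a reaction energy: that of a formal exchange, the methyl member's reaction run forwards and the cyanomethyl member's run backwards. Between B3LYP/def2-SVP and B3LYP-D3(BJ)/def2-SVP the shifts in reaction energy are -6.1 kcal/mol for the cyanomethyl member, -5.3 kcal/mol for the methyl member; with its sign, the difference is -1.5 kcal/mol before and -0.7 kcal/mol after the change, 0.8 kcal/mol apart. From 505 reactions of this class 490 pairs were formed and counted: this change of level shifts a reaction energy by 7.2 kcal/mol and the difference within a pair by 0.7 kcal/mol, median sizes; in eight pairs out of ten the difference changes by at most 1.2 kcal/mol; a lower member is named at B3LYP/def2-SVP in 353 pairs; at B3LYP-D3(BJ)/def2-SVP that member stays lower in 310, gives way in none, and the call is too close in 43; this pair is part of that count. Looking ahead to the next pair of this class, carry the difference at B3LYP/def2-SVP over unchanged; eight times out of ten the difference at B3LYP-D3(BJ)/def2-SVP lies within 1.2 kcal/mol of that; the ranking is kept in 310 of 353 ranked pairs; one reaction energy alone shifts by 7.2 kcal/mol in the median, at least double the 0.7 kcal/mol of a difference; the counts compare one setting with the other and give no verdict on either level. This pair: a change of 0.8 kcal/mol in the difference, within the 1.2 kcal/mol that covers eight pairs in ten; and a ranking is possible at B3LYP/def2-SVP (the methyl member lower) but not at B3LYP-D3(BJ)/def2-SVP.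

How often such an estimate holds was counted on some computed cases of the class; for further cases it may hold less often.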